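You asked: when this dipole meets this imine, which atoms join to which, and what does the calculation make of each way of joining?

Let us begin with the two molecules, which are the same for both ways of adding. The dipole is `FC(F)(F)[C:7]#[N+:1][S-:2]`, a chain of C7, N1 and S2 with the trifluoromethyl group on C7. The imine is `C/[CH:8]=[N:5]/c1ccc(Cl)cc1`, with a methyl group on C8, the chlorophenyl group on N5, and a double bond between C8 and N5. The dipole offers two ends, C7 and S2, and the imine offers two ends, C8 and N5. Two pairings are open.

One pairing is the carbon to dipole sulfur path, `FC(F)(F)[C:7]#[N+:1][S-:2].C/[CH:8]=[N:5]/c1ccc(Cl)cc1>>C[C@H:8]1[S:2][N:1]=[C:7](C(F)(F)F)[N:5]1c1ccc(Cl)cc1`: C7-N5 forms and S2-C8 forms, and the product is `C[C@H]1SN=C(C(F)(F)F)N1c1ccc(Cl)cc1`. Now swap the ends of the imine. The carbon to dipole carbon path: this way round is one of two ways in which these two partners could add; calculation alone does not settle which way such partners take in an experiment. Its reaction is `FC(F)(F)[C:7]#[N+:1][S-:2].C/[CH:8]=[N:5]/c1ccc(Cl)cc1>>C[C@H:8]1[C:7](C(F)(F)F)=[N:1][S:2][N:5]1c1ccc(Cl)cc1`: C7-C8 forms and S2-N5 forms, and the product is `C[C@H]1C(C(F)(F)F)=NSN1c1ccc(Cl)cc1`.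

Read each name as the fate of the imine carbon: C8 goes to S2 on one path and to C7 on the other. Look at what the two share. Each product is a five-membered ring. On each path two new bonds form, and the imine bond between C8 and N5 drops to a single bond. C7 and N1, drawn triple in the dipole, stand double in each product. What differs is the neighbours: S2 ends up between C8 and N1 on one path, and between N1 and N5 on the other.

That leaves some open questions. How far have the new bonds come at each transition state? How high is each barrier? What differs in the charges at the two saddle points?

Take the bonds, pair by pair. Bond orders are Wiberg bond orders in the IAO basis and charges are IAO charges, at B3LYP-D3(BJ)/def2-SVP. Follow the pairing with sulfur on the imine carbon up to its saddle point. C7-N5 has made 29% of its change in bond order at the transition state of the carbon to dipole sulfur path, and S2-C8 has made 12% of its change in bond order. Now turn to the other pairing. C7-C8 has made 37% of its change in bond order at the transition state of the carbon to dipole carbon path, and S2-N5 has made 22% of its change in bond order.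

Next come the heights. What follows is electronic energy at ωB97M-V/def2-TZVP on geometries from B3LYP-D3(BJ)/def2-SVP in the gas phase wherever nothing else is named, with each barrier counted from the separated molecules. Set the two paths side by side in the calculation: from the carbon to dipole sulfur path to the carbon to dipole carbon path the barrier in electronic energy above the separated molecules at ωB97M-V/def2-TZVP//B3LYP-D3(BJ)/def2-SVP in the gas phase goes up by 12.9 kcal/mol, from -2.0 kcal/mol to 10.9 kcal/mol. The carbon to dipole sulfur path is favoured over the carbon to dipole carbon path, of the paths computed.

The same two saddle points can be read with a second energy as well. The barrier in electronic energy above the separated molecules at B3LYP-D3(BJ)/def2-SVP in the gas phase on the carbon to dipole sulfur path, -6.4 kcal/mol, is lower than that on the carbon to dipole carbon path, 3.4 kcal/mol.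

What about the two products, measured against the starting molecules? The reaction energy in electronic energy between the separate, relaxed molecules of the two sides at ωB97M-V/def2-TZVP//B3LYP-D3(BJ)/def2-SVP in the gas phase on the carbon to dipole carbon path, -45.0 kcal/mol, is higher than that on the carbon to dipole sulfur path, -53.9 kcal/mol.

Now go back to the saddle points and take their features one at a time. Where do they stand along their paths? The transition state is early in both paths. Which new bond has come further in each pair? C7-N5 is further along than S2-C8 at the transition state of the carbon to dipole sulfur path, and C7-C8 is further along than S2-N5 at the transition state of the carbon to dipole carbon path.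

Then the charges, beginning with the two ends of the dipole. What does S2 carry? The charge on S2 at the transition state of the carbon to dipole carbon path, 0.16 e, is more positive than that at the transition state of the carbon to dipole sulfur path, -0.10 e. And C7? The charge on C7 at the transition state of the carbon to dipole sulfur path, 0.07 e, is more positive than that at the transition state of the carbon to dipole carbon path, 0.00 e.

On the imine side, the optimised structures show -0.20 e on N5 at the transition state of the carbon to dipole sulfur path and 0.08 e on C8. The same two atoms on the other pairing show -0.28 e on N5 at the transition state of the carbon to dipole carbon path and 0.02 e on C8.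

Does the charge on S2 go along with the barrier in this pair?

In this pair the lower barrier in electronic energy above the separated molecules at ωB97M-V/def2-TZVP//B3LYP-D3(BJ)/def2-SVP in the gas phase goes with the more negative charge on S2 at the transition state.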